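What exactly sits around the reacting atoms in `COC(=O)C[S@:9](=O)[O:4][CH2:6][C:2]#[CH:8]`? S9 carries a doubly bonded oxygen, a methylene that leads on to the methyl ester group, and the singly bonded O4. O4 joins the methylene C6, C6 joins C2, and C2 is triple-bonded to the terminal C8.

What has to change is read from the whole reaction, `COC(=O)C[S@:9](=O)[O:4][CH2:6][C:2]#[CH:8]>>COC(=O)C[S@@:9](=O)([CH:8]=[C:2]=[CH2:6])=[O:4]`. C8-S9 forms and C6-O4 breaks. C2-C6 rises to a double bond and O4-S9 rises to a double bond, while C8-C2 is drawn triple on the left and double on the right. As drawn, from left to right, this step is a [2,3] rearrangement of a propargyl sulfinate to an allenyl sulfone. At the saddle point the reacting atoms form a ring of five atoms.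

The saddle point and the minima on both sides were optimised at B3LYP-D3(BJ)/def2-SVP, and every other level here is a single point on those geometries. A sceptic wants three things settled. How high is the barrier? What is the energy of the product against the reactant? And how far do both numbers depend on the level?

Here the level is B3LYP-D3(BJ)/def2-SVP in the gas phase, energies are told in electronic energy and a barrier is measured from the reactant at its lowest located minimum, save where something else is named. The calculation finds a barrier that comes to 37.2 kcal/mol in electronic energy above the reactant at its lowest located minimum at B3LYP-D3(BJ)/def2-SVP in the gas phase. For the two ends of the step it has a reaction energy of -0.2 kcal/mol in electronic energy between the reactant and the product, each at its lowest located minimum at B3LYP-D3(BJ)/def2-SVP in the gas phase.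

One level alone leaves the third question open, so the next thing to ask is what PBE0-D3(BJ)/def2-SVP gives. Its single points yield a barrier that comes to 32.8 kcal/mol in electronic energy above the reactant at its lowest located minimum at PBE0-D3(BJ)/def2-SVP//B3LYP-D3(BJ)/def2-SVP in the gas phase. The two ends come out with a reaction energy of -4.3 kcal/mol in electronic energy between the reactant and the product, each at its lowest located minimum at PBE0-D3(BJ)/def2-SVP//B3LYP-D3(BJ)/def2-SVP in the gas phase. How large is the shift? From B3LYP-D3(BJ)/def2-SVP to PBE0-D3(BJ)/def2-SVP//B3LYP-D3(BJ)/def2-SVP the barrier, counted from the reactant at its lowest located minimum, falls by 4.4 kcal/mol; both barriers are in electronic energy in the gas phase.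

One more set of single points remains. What does it return? Here the saddle point stands at a barrier that comes to 30.9 kcal/mol in electronic energy above the reactant at its lowest located minimum at ωB97M-V/def2-TZVP//B3LYP-D3(BJ)/def2-SVP in the gas phase. The ends of the step show a reaction energy of -13.4 kcal/mol in electronic energy between the reactant and the product, each at its lowest located minimum at ωB97M-V/def2-TZVP//B3LYP-D3(BJ)/def2-SVP in the gas phase. And the shift against the level of the geometries? From B3LYP-D3(BJ)/def2-SVP to ωB97M-V/def2-TZVP//B3LYP-D3(BJ)/def2-SVP the barrier, counted from the reactant at its lowest located minimum, falls by 6.3 kcal/mol; both barriers are in electronic energy in the gas phase.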